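`c1ccc([C:4]#[N+:7][S-:8])cc1.c1coc(C[C:6]#[CH:3])n1`

Notes on this step, structures first. C4 carries the phenyl ring and is triple-bonded to N7, which holds S8, so C4 and S8 are the two ends of the dipole. On the other partner, C3 is the bare alkyne end with its hydrogen, and C6 carries a methylene leading to an oxazole ring.

Reaction: `c1ccc([C:4]#[N+:7][S-:8])cc1.c1coc(C[C:6]#[CH:3])n1>>c1ccc(-[c:4]2[n:7][s:8][cH:3][c:6]2Cc2ncco2)cc1`.

The step drawn here, read from left to right, is a 1,3-dipolar cycloaddition of a nitrile sulfide to an alkyne.

Two bonds form, C4-C6 and S8-C3. The product carries a new five-membered ring, with the phenyl ring and the methylene arm on neighbouring carbons.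

How high should the climb be, going by the structures alone? The forecaster reasoned that a nitrile sulfide is a high-energy dipole with a small frontier-orbital gap, and that its additions to alkynes should be intrinsically fast. The forecaster expected the phenyl group on C4 to stabilise the dipole slightly and to raise the barrier. It judged the alkyne essentially unactivated. It also expected the methylene arm on C6 to push this orientation above the alternative one. For the far end of the step, the forecaster reasoned that turning a reactive dipole and a triple bond into two new sigma bonds and an isothiazole ring should drive the reaction downhill.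

Now for the calculation. Convention for these notes: energies are given in electronic energy at ωB97M-V/def2-TZVP//B3LYP-D3(BJ)/def2-SVP in the gas phase and a barrier is counted from the separated molecules, unless something else is named. The climb to the saddle point comes out as a 9.9 kcal/mol barrier at ωB97M-V/def2-TZVP//B3LYP-D3(BJ)/def2-SVP in the gas phase, in electronic energy, above the separated molecules. The blind forecast of 11.0 kcal/mol for the barrier in electronic energy above the separated molecules at ωB97M-V/def2-TZVP//B3LYP-D3(BJ)/def2-SVP in the gas phase came out 1.1 kcal/mol too high, which counts as a hit.

Next, the same saddle point in other kinds of energy. Zero-point energy is the first correction, and it brings a 10.5 kcal/mol barrier at ωB97M-V/def2-TZVP//B3LYP-D3(BJ)/def2-SVP in the gas phase, in electronic energy with zero-point energy, above the separated molecules. Enthalpy comes next, with a 10.2 kcal/mol barrier at ωB97M-V/def2-TZVP//B3LYP-D3(BJ)/def2-SVP in the gas phase, in enthalpy, above the separated molecules. Free energy gives a 23.8 kcal/mol barrier at ωB97M-V/def2-TZVP//B3LYP-D3(BJ)/def2-SVP in the gas phase, in free energy (harmonic, 1 atm), above the separated molecules. For comparison on the geometry's own footing, at B3LYP-D3(BJ)/def2-SVP in the gas phase, free energy (harmonic, 1 atm) in place of electronic energy raises the barrier, counted from the separated molecules, by 13.9 kcal/mol. Treating the low modes differently gives a 24.4 kcal/mol barrier at ωB97M-V/def2-TZVP//B3LYP-D3(BJ)/def2-SVP in the gas phase, in free energy (low modes after Grimme, 1 atm), above the separated molecules.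

The standard state of a free energy for dissolved molecules is a concentration of a mole per litre, in place of a pressure of an atmosphere. With that state, the harmonic treatment gives a 21.9 kcal/mol barrier at ωB97M-V/def2-TZVP//B3LYP-D3(BJ)/def2-SVP in the gas phase, in free energy (harmonic, 1 M), above the separated molecules. The low-mode treatment gives a 22.5 kcal/mol barrier at ωB97M-V/def2-TZVP//B3LYP-D3(BJ)/def2-SVP in the gas phase, in free energy (low modes after Grimme, 1 M), above the separated molecules.

Now the functional and the basis set, with the structures kept fixed. Level after level on the same structures (the saddle point and the minima on both sides, from B3LYP-D3(BJ)/def2-SVP), the barrier in electronic energy above the separated molecules in the gas phase reads 5.9 kcal/mol at B3LYP-D3(BJ)/def2-SVP, 5.6 kcal/mol at PBE0-D3(BJ)/def2-SVP, 8.4 kcal/mol at PBE0-D3(BJ)/def2-TZVP and 9.9 kcal/mol at ωB97M-V/def2-TZVP. Two of these steps deserve their own line in these notes. Going from B3LYP-D3(BJ)/def2-SVP to PBE0-D3(BJ)/def2-SVP//B3LYP-D3(BJ)/def2-SVP, in electronic energy in the gas phase, moves the barrier, counted from the separated molecules, by 0.3 kcal/mol: the two values count as about the same. Going from B3LYP-D3(BJ)/def2-SVP to PBE0-D3(BJ)/def2-TZVP//B3LYP-D3(BJ)/def2-SVP, in electronic energy in the gas phase, raises the barrier, counted from the separated molecules, by 2.5 kcal/mol.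

Last, where the step leads. The path has a reaction energy of -78.8 kcal/mol at ωB97M-V/def2-TZVP//B3LYP-D3(BJ)/def2-SVP in the gas phase, in electronic energy, between the minima at the two ends of the path. The geometry search gives a reaction energy of -70.4 kcal/mol at B3LYP-D3(BJ)/def2-SVP in the gas phase, in electronic energy, between the minima at the two ends of the path. The two sides have a reaction energy of -87.0 kcal/mol at ωB97M-V/def2-TZVP//B3LYP-D3(BJ)/def2-SVP in the gas phase, in electronic energy, between the separate, relaxed molecules of the two sides. The blind forecast of -72.0 kcal/mol for the reaction energy in electronic energy between the separate, relaxed molecules of the two sides at ωB97M-V/def2-TZVP//B3LYP-D3(BJ)/def2-SVP in the gas phase came out 15.0 kcal/mol too high.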